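Student: Given the step `N#Cc1cccc(-c2cn[c:8]([N:7]=[N+:4]=[N-:2])[n:5]c2)c1>>N#Cc1cccc(-c2cn[c:8]3[n:7][n:4][n:2][n:5]3c2)c1`, how high is the barrier, how long is the forming bond at the transition state, and where on the path does that transition state sit?

Tutor: Seeing only the structures, the forecaster thought that the azide would simply bend until its terminal nitrogen N2 could capture the lone pair of the ring nitrogen N5. The step drawn here, read from left to right, is an azide-tetrazole ring closure.

Let us read the drawing. The chain N7, N4, N2 hangs on C8 of a six-membered ring with two nitrogens, and N5 is one of the two ring atoms bonded to C8. The cyanophenyl group stands on the carbon across the ring from C8. The one new bond is N5-N2, so a five-membered ring of C8, N7, N4, N2 and N5 closes onto the six-membered ring.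

The forecaster reasoned that N5 must act as the nucleophile toward N2. It reasoned that the availability of that lone pair would govern the barrier. The forecaster thought the pyrimidine already electron-poor and expected the cyanophenyl group to pull further density from it. That should lower the nucleophilicity of N5 and make the closure somewhat harder. Against that, the forecaster argued that the product would gain a delocalized bicyclic ring system. The forecaster reasoned from these two pulls toward a figure for the barrier.

For the geometry, the forecaster pictured the forming bond as still long at the transition state, since the distortion would be mainly the bending of the azide. The forecaster judged that the azide would already be strongly bent at that point and concluded that the transition state would be central.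

Turn now to the calculation. What follows is free energy (low modes after Grimme, 1 atm) at ωB97M-V/def2-TZVP on geometries from B3LYP-D3(BJ)/def2-SVP in the gas phase wherever nothing else is named, with each barrier counted from the minimum at the reactant end of the path. The path has a single stage. For `N#Cc1cccc(-c2cnc(N=[N+]=[N-])nc2)c1` the calculation gives a barrier of 24.4 kcal/mol in free energy (low modes after Grimme, 1 atm) above the minimum at the reactant end of the path at ωB97M-V/def2-TZVP//B3LYP-D3(BJ)/def2-SVP in the gas phase. The blind forecast of 23.0 kcal/mol for the barrier in free energy (low modes after Grimme, 1 atm) above the minimum at the reactant end of the path at ωB97M-V/def2-TZVP//B3LYP-D3(BJ)/def2-SVP in the gas phase was 1.4 kcal/mol too low, which counts as a hit. The product `N#Cc1cccc(-c2cnc3nnnn3c2)c1` comes with a reaction energy of 3.5 kcal/mol in free energy (low modes after Grimme, 1 atm) between the minima at the two ends of the path at ωB97M-V/def2-TZVP//B3LYP-D3(BJ)/def2-SVP in the gas phase.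

Next comes the forming bond. The optimised transition state has N5-N2 measuring 1.93 Å at the transition state. The forecast of 2.00 Å for N5-N2 was 0.07 Å too long, which counts as a hit. The finished ring has N5-N2 measuring 1.35 Å at the product end of the path.

Now we can look at the electrons. The bond orders are of Wiberg's kind, in the IAO basis and the charges are IAO charges, at B3LYP-D3(BJ)/def2-SVP. The ring nitrogen shows -0.32 e on N5 at the reactant end of the path and -0.19 e on N5 at the transition state. The terminal azide nitrogen shows -0.11 e on N2 at the reactant end of the path and -0.05 e on N2 at the transition state. The three changing bonds show a bond order of 0.48 for N5-N2, a bond order of 1.22 for C8-N7 and a bond order of 2.08 for N4-N2. N5-N2 has made 39% of its change in bond order. The blind forecast that the transition state would be central does not hold: the transition state is early.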